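`O=[C:5]=[CH:7]Cl.C[CH:8]=[O:6]`

Let us start with what has to be made and what has to be broken. C7-C8 forms, and C5-O6 forms. C7-C5 drops to a single bond, and C8-O6 drops to a single bond. You can read all of this off the methyl member: `O=[C:5]=[CH:7]Cl.C[CH:8]=[O:6]>>C[C@H:8]1[C@H:7](Cl)[C:5](=O)[O:6]1`.

Where do these atoms come from? C5 and C7 belong to the chlorine-bearing reactant `O=[C:5]=[CH:7]Cl`: C5 is bonded to its own oxygen and to C7, and C7 carries the chlorine and a hydrogen. C8 and O6 are the carbonyl of the aldehyde `C[CH:8]=[O:6]`. Each end of one double bond meets an end of the other, so a ring closes through C5, C7, C8 and O6. The product `C[C@@H]1OC(=O)[C@H]1Cl` has a four-membered ring, with one oxygen in the ring and one carbonyl oxygen outside it.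

And what changes from member to member? One thing: the group on C8. The chlorine-bearing reactant is the same molecule throughout. The aldehyde is `C[CH:8]=[O:6]` in the methyl member, `CC(C)(C)[CH:8]=[O:6]` in the tert-butyl member, `[O:6]=[CH:8]C(F)(F)F` in the trifluoromethyl member and `COC(=O)[CH:8]=[O:6]` in the methoxycarbonyl member. Where does that group stand relative to the reacting atoms? Directly on one of them. In each product, C8 is bound to the group, to C7, to O6 and to a hydrogen, so the group stands on the carbon shared by C7-C8 and C8-O6.

How do you sort the four by the drawing alone? In the methyl and tert-butyl members, the group holds carbon and hydrogen alone. In the trifluoromethyl member, the carbon bound to C8 carries three fluorines. In the methoxycarbonyl member, the carbon bound to C8 is itself a carbonyl carbon, with a second oxygen that bears a methyl group. The drawing gives you two pairs: the two groups of carbon and hydrogen, and the two groups that carry fluorine or oxygen.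

That leaves two questions open. How high is the barrier in each member? Which other quantity changes from member to member along with it?

One convention for the energies: the level is ωB97M-V/def2-TZVP//B3LYP-D3(BJ)/def2-SVP in the gas phase and the energies are given in electronic energy, unless something else is named; a barrier is counted from the separated molecules. With that in hand, how high are the barriers? In rising order of the barrier in electronic energy above the separated molecules at ωB97M-V/def2-TZVP//B3LYP-D3(BJ)/def2-SVP in the gas phase: the tert-butyl member, 15.9 kcal/mol, and the trifluoromethyl member, 16.1 kcal/mol, and the methoxycarbonyl member, 16.7 kcal/mol, and the methyl member, 16.8 kcal/mol, about the same. The four barriers span a range of 0.9 kcal/mol between the lowest and the highest value of the barrier in electronic energy above the separated molecules at ωB97M-V/def2-TZVP//B3LYP-D3(BJ)/def2-SVP in the gas phase in the series.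

Which quantity do you look at next? Take the energy of the whole reaction, from the separate reactants to the ring. Where do the four products land? In rising order of the reaction energy in electronic energy between the separate, relaxed molecules of the two sides at ωB97M-V/def2-TZVP//B3LYP-D3(BJ)/def2-SVP in the gas phase: the trifluoromethyl member, -42.3 kcal/mol; the methoxycarbonyl member, -40.4 kcal/mol; the tert-butyl member, -38.7 kcal/mol, and the methyl member, -38.1 kcal/mol, about the same. You now have two orders in front of you, and you can lay one beside the other.

Now go to the transition state itself. For everything on bonds and charges from here on, bond orders are Wiberg bond orders in the IAO basis and charges are IAO charges, at B3LYP-D3(BJ)/def2-SVP. Where on the path does it stand? The transition state is early in all four members. How far has each new bond got there? Look down the members one bond at a time. Start with C7-C8, the new bond between the two carbons. In rising order of the share of its change in bond order that C7-C8 has made at the transition state: the methyl member, 27%, and the tert-butyl member, 27%, and the methoxycarbonyl member, 28%, about the same; the trifluoromethyl member, 35%. Then take C5-O6, the new bond from the aldehyde oxygen to the carbon of the other reactant. In rising order of the share of its change in bond order that C5-O6 has made at the transition state: the trifluoromethyl member, 27%; the methoxycarbonyl member, 37%; the tert-butyl member, 47%, and the methyl member, 49%, about the same.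

Now the charges, atom by atom. Begin on the aldehyde, with C8, the atom that carries the group. In rising order of the charge on C8 at the transition state: the methoxycarbonyl member, 0.17 e, and the trifluoromethyl member, 0.17 e, about the same; the methyl member, 0.23 e, and the tert-butyl member, 0.23 e, about the same. What about its carbonyl oxygen? In rising order of the charge on O6 at the transition state: the trifluoromethyl member, -0.43 e; the methoxycarbonyl member, -0.37 e; the tert-butyl member, -0.34 e, and the methyl member, -0.32 e, about the same. Cross over to the other reactant and ask about C7, the carbon with the chlorine. In rising order of the charge on C7 at the transition state: the methyl member, -0.35 e, and the tert-butyl member, -0.35 e, about the same; the methoxycarbonyl member, -0.31 e, and the trifluoromethyl member, -0.31 e, about the same. And what of C5, the carbon that takes up O6? In rising order of the charge on C5 at the transition state: the methyl member, 0.44 e, and the tert-butyl member, 0.44 e, and the methoxycarbonyl member, 0.45 e, about the same; the trifluoromethyl member, 0.48 e.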